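A review of this case should begin with what was available before any calculated number existed. The forecaster saw the structures, the bonds that change, the level, the medium and the questions put. It saw no number of the calculation.

The step as drawn is `C[C:4]([CH3:6])=[CH:8]/[CH:5]=[N:1]/c1cccc(Br)c1>>C[C:4](=[CH2:6])/[CH:8]=[CH:5]\[NH:1]c1cccc(Br)c1`. Reading from the left, C4 bears two methyl groups and is double-bonded to C8. C8 is joined to C5, and C5 is double-bonded to N1, which carries a bromophenyl ring. One of the two methyl carbons is C6, and it holds H6. Two bonds to that hydrogen are at stake: H6-N1 forms and H6-C6 breaks. The product shows the rest of the change in its drawing. C6-C4 rises to a double bond, C4-C8 drops to a single bond, C8-C5 rises to a double bond and C5-N1 drops to a single bond. C6 ends as a terminal methylene group, and N1 ends with a hydrogen of its own.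

As drawn, from left to right, this step is a [1,5] sigmatropic shift of hydrogen from a methyl group, cis to the imine carbon and facing the lone pair of nitrogen, to the nitrogen of a 1-azadiene, giving a dienamine.

From these structures the forecaster pictured H6 shared between C6 and N1 while the double bonds of the chain moved along by one position. It reasoned that the chain would have to fold until both ends could reach the same hydrogen, and that this fold would cost some overlap along the chain. The forecaster reasoned that nitrogen would be a good acceptor because its lone pair should help bind the incoming proton. It thought that the aryl group should spread the negative character developing at nitrogen. The forecaster argued that trading an imine for an enamine would be an uphill exchange. It concluded that the transition state would be central. The forecaster guessed a value for the barrier and a length for each of the two bonds to H6.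

The geometry of the transition state is the place to begin. The calculation opens with H6-C6 at 1.10 Å at the reactant end of the path and reaches H6-C6 at 1.40 Å at the transition state. The forecast of 1.40 Å for H6-C6 turned out exactly right, which counts as a hit. The bond that must form has H6-N1 at 1.02 Å at the product end of the path and H6-N1 at 1.32 Å at the transition state. On the nitrogen side, the forecast of 1.30 Å for H6-N1 turned out 0.02 Å too short, which counts as a hit.

Lengths alone leave open how far each bond has changed, and here by bond order is meant the Wiberg bond order in the IAO basis, by charge the IAO charge, at B3LYP-D3(BJ)/def2-SVP. The two bonds to the migrating hydrogen show an H6-N1 bond order of 0.44 at the transition state and an H6-C6 bond order of 0.44. The chain between them has a C6-C4 bond order of 1.34 and a C8-C5 bond order of 1.38. The other two chain bonds show a C4-C8 bond order of 1.42 and a C5-N1 bond order of 1.47. The hydrogen in transit carries a charge of 0.16 e on H6 at the reactant end of the path and a charge of 0.22 e on H6 at the transition state, and the carbon it leaves carries a charge of -0.39 e on C6 at the reactant end of the path and a charge of -0.46 e on C6 at the transition state.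

Progress along the path can now be stated bond by bond. H6-N1 has covered 50% of the way to its product bond order, and H6-C6 has covered 53% of the way to its product bond order. The two forming and breaking bonds have made 52% of their change in bond order on average. The calculation adds a synchronicity of 0.97 at the transition state. H6-C6 and H6-N1 are about equally far along at the transition state. Along the path the bonds change in one stage. As to the look of the transition state, the blind forecast that the transition state would be central holds: the transition state is central.

The energies remain, and for them here the level is ωB97M-V/def2-TZVP//B3LYP-D3(BJ)/def2-SVP in the gas phase, energies are told in free energy (low modes after Grimme, 1 M) and a barrier is measured from the reactant at its lowest located minimum, save where something else is named. Between the two ends of the step lies a reaction energy of 5.2 kcal/mol in free energy (low modes after Grimme, 1 M) between the reactant and the product, each at its lowest located minimum at ωB97M-V/def2-TZVP//B3LYP-D3(BJ)/def2-SVP in the gas phase.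

The calculation also sets the step in continuum media, two models for each of two solvents. The barrier, counted from the reactant at its lowest located minimum, rises by 1.6 kcal/mol on the way from the gas phase into a conductor-like polarizable continuum model of acetonitrile, at B3LYP-D3(BJ)/def2-SVP, in electronic energy. With the second model of that solvent, the barrier, counted from the reactant at its lowest located minimum, rises by 1.4 kcal/mol on the way from the gas phase into the SMD (solvation model based on density) continuum model of acetonitrile, at B3LYP-D3(BJ)/def2-SVP, in electronic energy. For the other solvent, the barrier, counted from the reactant at its lowest located minimum, moves by 0.8 kcal/mol on the way from the gas phase into a conductor-like polarizable continuum model of toluene, at B3LYP-D3(BJ)/def2-SVP, in electronic energy: the two values count as about the same. Its second model completes the set, and there the barrier, counted from the reactant at its lowest located minimum, moves by 0.4 kcal/mol on the way from the gas phase into the SMD (solvation model based on density) continuum model of toluene, at B3LYP-D3(BJ)/def2-SVP, in electronic energy: the two values count as about the same.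

The remaining question is how high the barrier stands across the methods applied. Keeping the structures of the saddle point and of the minima on both sides as B3LYP-D3(BJ)/def2-SVP gave them, the barrier in free energy (low modes after Grimme, 1 M) above the reactant at its lowest located minimum in the gas phase is 24.2 kcal/mol at B3LYP-D3(BJ)/def2-SVP, 29.9 kcal/mol at B3LYP/6-31G(d), 28.2 kcal/mol at M06-2X/def2-TZVP, 24.6 kcal/mol at PBE0-D3(BJ)/def2-TZVP and 28.6 kcal/mol at ωB97M-V/def2-TZVP. The blind forecast of 33.0 kcal/mol for the barrier in free energy (low modes after Grimme, 1 M) above the reactant at its lowest located minimum at ωB97M-V/def2-TZVP//B3LYP-D3(BJ)/def2-SVP in the gas phase turned out 4.4 kcal/mol too high.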